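One group differs between the two molecules: `CC(=S)Oc1ccccc1C#N` has a cyano group on the ring where `CC(=S)Oc1ccccc1Oc1ccccc1` has a phenoxy group. The rest of the two structures is drawn alike. The step, drawn for the cyano member, is `C[C:7](=[S:6])[O:3][c:9]1ccccc1C#N>>C[C:7]([S:6][c:9]1ccccc1C#N)=[O:3]`, and the phenoxy member carries the same labels. The ring carbon C9 passes from O3 to sulfur S6. C9-S6 forms and C9-O3 breaks in the same step, while O3-C7 rises to a double bond and C7-S6 drops to a single bond. The changed group stands on the ring carbon next to C9. It sits on no atom that gains or loses a bond, but it is a neighbour of the atom that does both.

A careful reader has to ask several things about that position. Does a group there touch the barrier at all, and if so, in which direction and by how much? What happens at C9 in each transition state? Where does each member end up?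

Before any answer, the terms of the comparison: the level is ωB97M-V/def2-TZVP//B3LYP-D3(BJ)/def2-SVP in the gas phase, the energies are given in electronic energy and a barrier is counted from the reactant at its lowest located minimum, unless something else is named. The barrier comes first. Going from the phenoxy member to the cyano member lowers the barrier in electronic energy above the reactant at its lowest located minimum at ωB97M-V/def2-TZVP//B3LYP-D3(BJ)/def2-SVP in the gas phase by 3.2 kcal/mol, from 44.1 kcal/mol to 40.9 kcal/mol.

That number names a difference and leaves the structures open. What has to be known now is what each transition state looks like at C9, the atom beside the changed group. Progress is read from bond orders, and the bond orders are of Wiberg's kind, in the IAO basis, at B3LYP-D3(BJ)/def2-SVP. Start with the bond the ring carbon must give up: how far has C9-O3 come, and how far has C9-S6, the bond that replaces it? At the transition state of the phenoxy member, C9-O3 and C9-S6 are about equally far along. Set beside each other, the two members are about the same in the mean share of their change in bond order that the two forming and breaking bonds have made, the share of its change in bond order that C9-S6 has made, the share of its change in bond order that C9-O3 has made and the synchronicity, all at the transition state.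

Where on the path does each transition state sit? The transition state is central in both members.

Then the end of the step: what does each member reach once S6 sits on C9? The reaction energy in electronic energy between the reactant and the product, each at its lowest located minimum at ωB97M-V/def2-TZVP//B3LYP-D3(BJ)/def2-SVP in the gas phase for the phenoxy member, -13.3 kcal/mol, is lower than that for the cyano member, -12.1 kcal/mol.

One last question: does the comparison of barriers hang on the method? The barrier in electronic energy above the reactant at its lowest located minimum at B3LYP-D3(BJ)/def2-SVP in the gas phase for the cyano member, 39.5 kcal/mol, is lower than that for the phenoxy member, 41.9 kcal/mol.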